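`C/[N:8]=[N+:9](\C)[N-:3]C(=O)C(F)(F)F.COC(=O)[CH:7]=[CH2:4]>>COC(=O)[C@H:7]1[N:8](C)[N:9](C)[N:3](C(=O)C(F)(F)F)[CH2:4]1`

`C/[N:8]=[N+:9](\C)[N-:3]C(=O)C(F)(F)F.N#CC[CH:7]=[CH2:4]>>C[N:8]1[N:9](C)[N:3](C(=O)C(F)(F)F)[CH2:4][C@H:7]1CC#N`

As drawn, from left to right, either reaction is a 1,3-dipolar cycloaddition of an azimine to an alkene.

Only the group on C7 differs between the two reactions: a methoxycarbonyl group in the methoxycarbonyl member, a cyanomethyl group in the cyanomethyl member. The dipole partner is the same molecule in each. It is a chain of three nitrogens, N8, N9 and N3. N8 carries a methyl group and is double-bonded to N9; N9 carries the second methyl group and the formal plus charge; N3 carries the formal minus charge and a trifluoroacetyl group. The alkene partner is methyl acrylate in the methoxycarbonyl member and allyl cyanide in the cyanomethyl member. Each has a terminal double bond, C7-C4, with C4 as the methylene end. In the methoxycarbonyl member the carbonyl carbon of the ester is bonded straight to C7. In the cyanomethyl member a methylene carbon is bonded to C7 and carries the cyano group. Either way the changed group stands directly on an atom that gains a bond. In both reactions two bonds form: N8-C7 and N3-C4. N8-N9 drops to a single bond, and C7-C4 drops to a single bond. Each product is a saturated ring of five atoms, a triazolidine, running C7, N8, N9, N3, C4, with three nitrogens in a row and no formal charges. It keeps the methyl groups on N8 and N9, the trifluoroacetyl group on N3, and the changed group on C7, now a stereocentre.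

A barrier means, for both members, the height above the separated molecules; the barriers are given in electronic energy, in the gas phase; at 1.0 kcal/mol or less a gap counts as too close to call; one set of geometries, from B3LYP-D3(BJ)/def2-SVP, serves both levels. Each member's transition state is the exo one; the endo paths are not compared here.

At M06-2X/def2-TZVP the calculation gives 7.8 kcal/mol for the methoxycarbonyl member and 10.0 kcal/mol for the cyanomethyl member; the gap is 2.2 kcal/mol, and the lower barrier is the methoxycarbonyl member's.

At ωB97M-V/def2-TZVP one finds a barrier of 6.5 kcal/mol for the methoxycarbonyl member and of 8.8 kcal/mol for the cyanomethyl member: the two lie 2.3 kcal/mol apart, and the methoxycarbonyl member has the lower barrier.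

Going from M06-2X/def2-TZVP to ωB97M-V/def2-TZVP, the barrier of the methoxycarbonyl member moves by -1.3 kcal/mol, that of the cyanomethyl member by -1.2 kcal/mol; the gap between the two, counted as the cyanomethyl member's barrier less the methoxycarbonyl member's, changes from +2.2 kcal/mol to +2.3 kcal/mol, by 0.1 kcal/mol.

For the 210 pairs counted in this class, which 168 reactions make up, the sizes of the moves have these medians: 0.5 kcal/mol for a barrier, 0.2 kcal/mol for a gap; for eight of ten gaps the move is 0.5 kcal/mol or less; of the 139 pairs whose gap is called at M06-2X/def2-TZVP, the order at ωB97M-V/def2-TZVP is the same in 128, the reverse in none and too close to call in 11; the class's count takes in this pair too.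

As for a further pair of this class, the gap at ωB97M-V/def2-TZVP is estimated as the gap at M06-2X/def2-TZVP, plus or minus 0.5 kcal/mol in eight cases of ten; a single barrier is another matter: its median move, 0.5 kcal/mol, is at least twice the gap's, 0.2 kcal/mol; none of these numbers says how accurate either level is.

Here the gap moves by 0.1 kcal/mol, which is within the allowance of 0.5 kcal/mol; the pair's order holds: the methoxycarbonyl member has the lower barrier at M06-2X/def2-TZVP and at ωB97M-V/def2-TZVP.

How often such an estimate holds was counted on some computed cases of the class; for further cases it may hold less often.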